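We start with both reactions on the board, the first reaction drawn as `C[C:12](=O)[OH:1].O[CH:7]=[CH2:6]>>C[C:12](=O)[C@@H:7](O)[CH2:6][OH:1]` and the second reaction drawn as `CC(N)(C#N)[C:8](O)=[O:2].[H][H]>>CC(N)(C#N)[CH:8](O)[OH:2]`. Let us read them slowly, one at a time, with our eyes on the named atoms.

Take the left side of the first reaction. Acetic acid goes in: a methyl group on a carboxyl carbon. That carbon is C12, and it bears a carbonyl oxygen and the hydroxyl oxygen O1. Vinyl alcohol goes in beside it, a carbon-carbon double bond with a hydroxyl group on one end. C7 is the carbon that bears the hydroxyl group, and C6 is the methylene end.

Four bonds change. C12-C7 forms, O1-C6 forms, C12-O1 breaks, and C7-C6 drops to a single bond. Said in words, the acetyl unit moves from O1 onto C7, and O1 moves over to the methylene end. The acid's hydroxyl oxygen has changed partners, from a carbonyl carbon to C6, and it keeps its hydrogen on the way. Every other hydrogen in the drawing also stays on the atom that bears it at the start.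

What stands on the right is a chain of four carbons. C12 is now a ketone carbon, still bearing its methyl group. C7 bears the acetyl unit, its hydroxyl group, one hydrogen and C6, which makes it a stereocentre. C6 is the end of the chain and bears O1 as a primary alcohol. The carboxyl group and the carbon-carbon double bond are gone, and a new carbon-carbon link stands in their place. Every atom of the left side is found again on the right. The reacting atoms C12, C7, C6 and O1 form a ring of four atoms at the transition state.

All barriers here stand at ωB97M-V/def2-TZVP on geometries from B3LYP-D3(BJ)/def2-SVP in the gas phase; each barrier is counted from the separated molecules. Zero-point and thermal terms come from a frequency calculation at B3LYP-D3(BJ)/def2-SVP, at 298.15 K. From electronic energy to free energy, the first reaction's barrier in kcal/mol reads 67.3 (electronic energy), 67.3 (zero-point energy added), 66.6 (enthalpy), 79.8 (free energy, harmonic, 1 atm), 77.9 (free energy, low modes after Grimme, 1 M).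

Across the board stands another acid. One carbon in it bears a methyl group, an amino group, a cyano group and the carboxyl group. The carboxyl carbon is C8, its carbonyl oxygen is O2, and C8 also bears a hydroxyl group. The hydrogen molecule goes in with it, its atoms named Ha and Hb.

What happens at the carbonyl group? C8-Ha forms, O2-Hb forms, Hb-Ha breaks, and C8-O2 drops to a single bond. Said in words, the hydrogen molecule adds across the carbonyl group, with Ha on the carbon and Hb on the oxygen. On the right, C8 bears Ha, the hydroxyl group it had from the start, and a new hydroxyl group made of O2 and Hb. That leaves two hydroxyl groups on one carbon. The methyl, amino and cyano groups stand in the product exactly as they stood in the acid. The atoms C8, O2, Hb and Ha form a ring of four atoms at the transition state.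

For the second reaction, in kcal/mol: 68.1 in electronic energy, 69.8 with zero-point energy, 67.9 as an enthalpy, 77.4 as a free energy (harmonic, 1 atm), 75.2 as a free energy (low modes after Grimme, 1 M). From 1 atm to 1 M both free-energy barriers fall by 1.9 kcal/mol at 298.15 K (RT ln 24.46): in each reaction two molecules become one saddle point. The low modes' treatment after Grimme moves the first reaction's barrier by 0.0 and the second's by -0.3 kcal/mol in the last step, apart from the standard state.

Now we put the drawings next to each other. In each, two bonds form, one bond breaks, and a double bond drops to a single bond. In each, a carboxyl group goes in and is gone from the drawn product, and a carbonyl carbon takes a new bond. The reacting atoms make a ring of four atoms at each transition state.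

The atoms themselves are another matter. In the first reaction the new bonds join carbon to carbon and oxygen to carbon, the bond that breaks joins carbon to oxygen, and the double bond that drops to a single bond lies between two carbons. In the second reaction the new bonds join carbon to hydrogen and oxygen to hydrogen, the bond that breaks joins hydrogen to hydrogen, and the double bond that drops to a single bond lies between carbon and oxygen. The acid of the first reaction gives up its hydroxyl oxygen to a carbon of its partner, and the acid of the second reaction keeps both of its oxygens.

Reading across the two drawings, we come to the atoms at the changing bonds: in the second reaction a hydrogen is among the atoms whose bonds form or break, in the first reaction none is; both start from two molecules and end as one; the two are paired because their electronic barriers lie within 5.0 kcal/mol, their heavy atoms within three, they share no molecule and are not of one class. The two barriers, within 1.0 kcal/mol of each other in electronic energy, lie 2.7 kcal/mol apart in free energy (low modes after Grimme, 1 M), the first reaction's the higher. Zero-point energy gives -1.7, the step to enthalpy +1.2, the step to free energy +3.7 and the last step +0.3 kcal/mol to the first reaction's barrier less the second's: in sum +3.5 kcal/mol, from -0.8 kcal/mol in electronic energy to +2.7 kcal/mol in free energy (low modes after Grimme, 1 M); a plus raises the first reaction's barrier against the second's. The largest of the four parts is that of the step to free energy; among pairs of this kind (a hydrogen at the changing bonds in one reaction alone; both from two molecules to one) chosen as this one is, computed alike, in which one step leads at all, it is that step in 42 of every 100; what the step to free energy gives, zero-point energy takes back in part. From enthalpy to free energy (harmonic, 1 atm) the first reaction's barrier shifts by +13.2 and the second reaction's by +9.5 kcal/mol; 3.7 kcal/mol lies between the two steps, and the higher one is the first reaction's. Of the first reaction's step of +13.2 kcal/mol from enthalpy to free energy (harmonic, 1 atm), translation gives +10.6, rotation +5.4, the vibrations -2.8 kcal/mol. The second reaction: translation +8.3, rotation +0.9, vibrations +0.3 kcal/mol: together the step of +9.5 kcal/mol from enthalpy to free energy (harmonic, 1 atm). The gap between the two steps comes from the motion of whole molecules (translation and rotation), 6.8 kcal/mol; 3.1 kcal/mol of it is taken back by the vibrations; in 82 of 100 pairs of this kind in which this step leads the larger of the two differences comes from the motion of whole molecules. In 67 of 100 pairs of this kind the zero-point step is the lower where a hydrogen is among the atoms whose bonds form or break; in this pair it is the other way round; here every pair of the kind is counted, whichever step leads, and only the two zero-point steps are compared.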